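Looking at `CC(=O)[C:5](C[CH2:4]/[C:3](C)=[N:9]\[H])=[CH2:8]`, the forecaster pictured one cyclic flow of electrons over six atoms: H9, N9, C3, C4, C5 and C8. Let us put the structures on the board ourselves. In the reactant H9 sits on the imine nitrogen N9, C3 carries a methyl group and is bonded to C4, and C5 bears the acetyl group and the terminal methylene C8. In the products, `CC(=O)[C:5]1([CH3:8])C[CH2:4]1` and `C[C:3]#[N:9]`, we find the former H9 on C8 and a three-membered ring that holds C4 and C5. So C8-H9 forms, C4-C5 forms, N9-H9 breaks and C4-C3 breaks.

Now the reasoning from the structures alone. The forecaster reasoned that closing a three-membered ring while cutting an unactivated carbon-carbon single bond would be demanding. It thought that the acetyl group should help by spreading out the character that develops at C5, and that making the nitrile should offset part of the cost. The barrier was therefore expected to stand above that of an ordinary hydrogen-transfer fragmentation. On geometry, the forecaster expected the hydrogen transfer to be roughly in the middle at the transition state, and it expected the new ring bond to be the long one. The forecaster concluded that the transition state would be central.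

What does the saddle point look like? The reacting atoms form a ring of six atoms, and the calculation gives lengths of 1.24 Å for C8-H9 and 2.12 Å for C4-C5 and 1.45 Å for N9-H9 and 2.08 Å for C4-C3 at the transition state. Before we speak of bond orders, a word on what they mean: charges are IAO charges and bond orders are Wiberg bond orders in the IAO basis, at B3LYP-D3(BJ)/def2-SVP on the data set's geometries. The calculation then gives C8-H9 with a bond order of 0.57 at the transition state and C4-C5 with a bond order of 0.35. On the two forming bonds: C8-H9 is further along than C4-C5 at the transition state. For the two breaking bonds we write down that the bond order of C4-C3 at the transition state, 0.47, is larger than that of N9-H9, 0.32. The two remaining bonds of the ring show up as C3-N9 with a bond order of 2.38 at the transition state and C5-C8 with a bond order of 1.28. On the four bonds as a set: on average the four forming and breaking bonds stand at 54% of their change in bond order.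

How high does this saddle point stand? Our convention for the energies: barriers are counted from the reactant as the data set optimised it on its own; unless something else is named they are given in electronic energy, in the gas phase, at B3LYP-D3/TZVP. The RGD1 data set gives the energies, at B3LYP-D3/TZVP; ours, on the set's geometries, are the bond orders and charges, at B3LYP-D3(BJ)/def2-SVP; the set assigned the saddle point to this reaction with a trained classifier, and it reports no path followed from it at a DFT level. For the forward direction the calculation gives a barrier in electronic energy at B3LYP-D3/TZVP in the gas phase (above the reactant as the data set optimised it on its own) that comes to 71.2 kcal/mol. Between the two sides it gives an 11.6 kcal/mol reaction energy in electronic energy at B3LYP-D3/TZVP in the gas phase (between the molecules of the two sides, each as the data set optimised it on its own). For the way back we have a 59.6 kcal/mol reverse barrier in electronic energy at B3LYP-D3/TZVP in the gas phase (above the separate products, each as the data set optimised it on its own).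

Now we go down the board item by item. On the look of the saddle point: the blind forecast that the transition state would be central holds: the transition state is central. On the hydrogen and its new carbon: the blind forecast of 1.45 Å for C8-H9 at the transition state was 0.21 Å too long. On the ring bond: the forecast of 2.20 Å for C4-C5 was 0.08 Å too long, which counts as a hit. On the height: the blind forecast of 48.0 kcal/mol for the barrier in electronic energy at B3LYP-D3/TZVP in the gas phase (above the reactant as the data set optimised it on its own) was 23.2 kcal/mol too low.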